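`O=[C:5]([CH:6]=[N+:2]=[N-:9])[CH2:3]c1cccnc1`

C3-C6 is the bond that has to form, in the reaction `O=[C:5]([CH:6]=[N+:2]=[N-:9])[CH2:3]c1cccnc1>>[N:9]#[N:2].O=[C:5]=[CH:6][CH2:3]c1cccnc1`. C3-C5 and C6-N2 are the bonds that have to break. The step drawn here, read from left to right, is a Wolff rearrangement. One molecule stands on the left of the arrow and two on the right. The reactant is a diazo ketone with a single ring, a six-membered pyridine ring holding one ring nitrogen. C5 is the carbonyl carbon: it has a double bond to oxygen and single bonds to C3 and C6. C3 is a methylene carbon with two hydrogens, and it links C5 to the pyridine ring. One further ring carbon separates the ring carbon attached to C3 from the ring nitrogen. C6 carries one hydrogen and stands between C5 and the diazo group. In that group, C6 has a double bond to N2, and N2 has a double bond to N9. N2 bears a formal positive charge and N9 a formal negative charge, and the molecule as a whole is neutral. In the step as drawn, C3-C5 breaks and C3 gains its new bond to C6. C6-N2 breaks, which sets N2 and N9 free as a neutral molecule, and N2-N9 rises to a triple bond. C5-C6 rises to a double bond. The pyridine ring carries none of the bonds that change. The new organic product is a ketene: C5 now bears two double bonds, one to oxygen and one to C6, while C6 bears its hydrogen and the methylene carbon C3. The second product is dinitrogen. Both barriers count from the reactant at its lowest located minimum, at B3LYP-D3(BJ)/def2-SVP, with geometries and harmonic frequencies of that level, as an ideal gas at 298.15 K and 1 atm; in this class one molecule passes through the saddle point. Added here are the changes in zero-point energy and thermal enthalpy and the entropy term, which is minus the temperature times the change in entropy. In electronic energy 43.4 kcal/mol, in free energy 38.4 kcal/mol: this reaction's correction comes to -5.0 kcal/mol. The entropy term alone comes to -1.9 kcal/mol: a single molecule keeps its translation and nearly all its rotation on the way to the saddle point. 104 reactions of the class are counted: their median correction is -4.9 kcal/mol, and four of five run from -5.6 kcal/mol to -3.6 kcal/mol; here it lies inside that range. Among these reactions a correction of -4.9 kcal/mol brought the electronic barrier to the one in free energy, within a margin of 1.3 kcal/mol, in at least four cases in five. Here: 38.5 kcal/mol with the median correction, 38.4 kcal/mol by the calculation: 0.1 kcal/mol apart, inside the margin. With the geometries unchanged, a better level, ωB97M-V/def2-TZVP, gives this step an electronic barrier of 33.8 kcal/mol.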